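The structures as drawn, `[CH:4](=[CH2:2])COc1[c:7]c(c(O)cc1C=O)CC1[C@@]2(C)CC[C@@H](C(C)([C@@H]2CCC=1C)C)Br>>O1c2[c:7]([C@@H:4](C1)[CH2:2])c(CC1=C(CC[C@@H]3[C@@]1(CC[C@H](Br)C3(C)C)C)C)c(O)cc2C=O`, place the radical on C7, a carbon of the benzene ring. One ring neighbour of C7 bears the allyloxy group, in which the oxygen is tied through a methylene to C4, and C4 is doubly bonded to the terminal C2. The other ring neighbour of C7 bears the methylene that links the benzene ring to the bromine-bearing bicyclic unit. The hydroxy group and the formyl group stand on the ring carbons meta to C7. As drawn, the step is an attack of an aryl radical on an allyl group that closes a five-membered ring. One bond forms, C4-C7, and no bond is drawn as breaking. C2-C4 becomes single. In the product, C2 carries the unpaired electron as a methylene attached to the new ring at C4.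

Three questions are open. How close are C4 and C7 at the saddle point? What length does the bond between C2 and C4 have there? How large is the barrier, and where does the step finish energetically?

The computation gives C4-C7 at 2.29 Å at the transition state and C4-C7 at 1.51 Å in the path's last minimum. The vinyl bond appears as C2-C4 at 1.32 Å at the path's reactant end, C2-C4 at 1.35 Å at the saddle and C2-C4 at 1.49 Å at the product end.

Now the energies. Behind both energies and geometries stands the neural network potential OrbMol v2. Here, the scale is gas-phase electronic energy, from the reactant-side minimum. Closing the ring costs a 5.7 kcal/mol barrier. For the step as a whole, the calculation shows a reaction energy of -30.0 kcal/mol, from one end of the path to the other. The path started from a single initial conformer. The potential imitates ωB97M-V in def2-TZVPD.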